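`c1ccc([N-:9][N+:1]#[CH:2])cc1.c1csc([CH:7]=[O:4])c1`

Study note, one step, structures only for now. A phenyl ring sits on N9 and one hydrogen on C2; in the other molecule, C7 carries one hydrogen and a thiophene ring, joined through the ring carbon next to sulfur. The step as drawn: `c1ccc([N-:9][N+:1]#[CH:2])cc1.c1csc([CH:7]=[O:4])c1>>c1ccc([N:9]2[N:1]=[CH:2][O:4][C@H:7]2c2cccs2)cc1`. The step drawn here, read from left to right, is a 1,3-dipolar cycloaddition of a nitrile imine to a carbonyl group.

Left side, two molecules. The nitrile imine is the chain N9, N1, C2, with a formal negative charge on N9, a formal positive charge on N1, and C2-N1 drawn as a triple bond. The other molecule is the aldehyde of thiophene, with O4 double-bonded to C7.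

Right side, one molecule. Two bonds are new: C2-O4 joins the carbon end of the chain to the aldehyde oxygen, and N9-C7 joins the nitrogen end to the aldehyde carbon. No drawn bond is gone outright: O4-C7 drops to a single bond, and C2-N1 is drawn as a double bond on this side. The product holds a five-membered ring made of N9, N1, C2, O4 and C7. Its formal charges are gone from N9 and N1. C2 has three neighbours: hydrogen, O4 and N1. C7 has four: hydrogen, O4, N9 and the thiophene ring, and it is drawn as a stereocentre with a defined configuration.

The comparison is of electronic energies in the gas phase; the geometries come from B3LYP-D3(BJ)/def2-SVP and stay the same at both levels; reaction energies are differences between the separate, relaxed molecules of the two sides. This step's reaction energy reads -38.9 kcal/mol at B3LYP/def2-SVP and -47.0 kcal/mol at B3LYP-D3(BJ)/def2-SVP; the shift is -8.1 kcal/mol. For this class (67 counted steps), the same change of level shifts the reaction energy by -6.0 kcal/mol in the median, by -8.0 kcal/mol to -4.3 kcal/mol in eight of ten; this step, one of those counted, lies under that span. On a further step of the class, the class's rule gives that step's reaction energy at B3LYP-D3(BJ)/def2-SVP as the one at B3LYP/def2-SVP less 6.0 kcal/mol, usually to within 2.0 kcal/mol, as far as that span reaches from the median; what the margin covers is the shift's spread among the counted steps, not the error of either level. On this step: -38.9 kcal/mol less 6.0 kcal/mol gives -44.9 kcal/mol, where B3LYP-D3(BJ)/def2-SVP gives -47.0 kcal/mol, 2.1 kcal/mol away, outside the margin.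

How often such an estimate holds was counted on some computed cases of the class; for further cases it may hold less often.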